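The reactant `C/[CH:4]=[C:7](\C)[N:9]=[C:5]=O` is an alkenyl isocyanate. C4 carries one hydrogen and one methyl group; C7 carries a methyl group and the nitrogen N9. N9 is doubly bonded to C5, and C5 is doubly bonded to an oxygen atom. In the product `C[C@H:4]1[N:9]2[C:5](=O)[C@@:7]21C` the same four labelled atoms make up a bicyclic skeleton. One three-membered ring holds C4, C7 and N9, another holds C7, N9 and C5, and the two rings share the edge between C7 and N9. The oxygen atom remains doubly bonded to C5, and both methyl groups stay where they were.

Comparison of the two drawings gives the bookkeeping. C7-C5 forms, which joins the alkene carbon that bears the nitrogen to the carbonyl carbon. C4-N9 forms, which joins the other alkene carbon to the nitrogen. C7-C4 drops to a single bond, and N9-C5 drops to a single bond. The reacting atoms form a ring of four atoms at the transition state.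

Three questions are open. Do the two new bonds change one after the other, and in which order? Where on the path does the transition state lie? How high is the barrier?

Two conventions are needed to follow the path: the charges are IAO charges and the bond orders are of Wiberg's kind, in the IAO basis, and the level is B3LYP-D3(BJ)/def2-SVP in the gas phase and the energies are given in electronic energy, unless something else is named; a barrier is counted from the minimum at the reactant end of the path.

The place to look at is the pair of contacts that must close, from C7 to C5 and from C4 to N9. The calculation gives a point near the reactant end: at 27% of the stretch of the path in which the bonds change the electronic energy at B3LYP-D3(BJ)/def2-SVP in the gas phase is 44.1 kcal/mol above the minimum at the reactant end of the path, with C7-C5 at 1.94 Å (bond order 0.19), C4-N9 at 2.32 Å (0.09).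

The next thing to look at is the same pair of distances near the top of the profile, with their bond orders. Where does the top lie? In the calculation, the transition state comes at 65% of the stretch of the path in which the bonds change. For a point beyond it the calculation gives the following positions: at 74% of the stretch of the path in which the bonds change the electronic energy at B3LYP-D3(BJ)/def2-SVP in the gas phase is 71.7 kcal/mol above the minimum at the reactant end of the path, with C7-C5 at 1.49 Å (bond order 0.86), C4-N9 at 2.01 Å (0.54).

The sequence of the two closures has its own answer in the calculation: along the path C7-C5 changes before C4-N9.

There remains the height of the profile. For the path itself the calculation gives a barrier of 73.0 kcal/mol in electronic energy above the minimum at the reactant end of the path at B3LYP-D3(BJ)/def2-SVP in the gas phase. A single-point energy on the same geometries gives a barrier of 67.0 kcal/mol in electronic energy above the minimum at the reactant end of the path at ωB97M-V/def2-TZVP//B3LYP-D3(BJ)/def2-SVP in the gas phase.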